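In `CC[C:8](CC)=[O+:1][O-:3].[OH2:7]>>CC[C:8](CC)([O:1][OH:3])[OH:7]` two bonds have to be made, C8-O7 and O3-H7, and one has to be broken, O7-H7. As drawn, from left to right, this step is an addition of the O-H bond of a single water or alcohol molecule across a carbonyl oxide, computed in the gas phase. The left side holds two molecules. One is `CC[C:8](CC)=[O+:1][O-:3]`, in which C8 carries two ethyl groups and a double bond to O1, O1 bears a formal positive charge and the terminal O3 bears a formal negative charge. The other is water, `[OH2:7]`, with H7 on O7. C8 and O3 are the two ends of a chain of three atoms, with O1 in the middle. The two parts of the water molecule go to these two ends: O7 to C8 and H7 to O3. The right side holds one molecule, `CC[C:8](CC)([O:1][OH:3])[OH:7]`, with a hydroxy group and a hydroperoxy group on the same carbon, C8. C8-O1 drops to a single bond, and the formal charges on O1 and O3 are gone. The geometries, the harmonic frequencies and the energies all come from one level, B3LYP-D3(BJ)/def2-SVP in the gas phase; both reaction energies are taken between the separate, relaxed molecules of the two sides, the reactant side's energy being taken off the product side's; the class is one in which two molecules become one. The electronic reaction energy of this step, -44.9 kcal/mol, becomes -40.0 kcal/mol with zero-point energy: the correction amounts to +4.9 kcal/mol. Zero-point energy is what vibrations hold even at absolute zero; one molecule made from two has more vibrations than the two had together. For the 22,029 computed steps of whatever class in which two molecules become one, the largest with 28 non-hydrogen atoms, the correction has a median of +4.5 kcal/mol, and four in five lie between +3.4 kcal/mol and +5.6 kcal/mol; so a step of no known class is estimated by its electronic reaction energy plus 4.5 kcal/mol, with 1.1 kcal/mol as the margin. That count is mostly of cycloadditions, though, and a whole class of any kind can lie outside its margin. Counting this class alone, 95 steps give a median correction of +3.7 kcal/mol, four in five between +2.9 kcal/mol and +4.9 kcal/mol; this step lies at the upper end of that range. With the class known, add 3.7 kcal/mol to a further step's electronic reaction energy to get the one with zero-point energy, with a margin of 1.2 kcal/mol, that range's farthest reach from its median; the two margins come from how far the corrections scatter; the error of the level itself is in neither. On this step, by the count of molecules alone, -44.9 kcal/mol plus 4.5 kcal/mol gives -40.4 kcal/mol, 0.4 kcal/mol from the computed -40.0 kcal/mol: inside the count's margin of 1.1 kcal/mol. By the class's rule the estimate is -44.9 kcal/mol plus 3.7 kcal/mol, or -41.2 kcal/mol: a gap of 1.2 kcal/mol to the computed -40.0 kcal/mol, inside that rule's margin of 1.2 kcal/mol; on this step the rule by the count of molecules is the closer of the two.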